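I look at the step as drawn: `C=[C:3]([C:2]#N)[C:5]1(C)C[NH:9]1>>C=[C:3]=[C:5](C)C[NH:9][C:2]#N`. The forecaster pictured a cyano group migrating from C3 to N9 as the three-membered ring opens.

I read the drawing next, atom by atom. C3 carries a methylene end, the cyano group and C5. C5 carries a methyl group. C5 also sits in a three-membered ring with N9 and a methylene carbon. N9 bears one hydrogen. I now list the changes. N9-C2 forms. C3-C2 breaks. C5-N9 breaks. C5-C3 rises to a double bond. The product is an allene with the cyano group on nitrogen. That settles the drawing, and I move on to the reasoning.

The forecaster pictured C2 bridging C3 and N9. It pictured C3, C2, N9 and C5 as a ring of four atoms at the transition state. It reasoned that a shift of a cyano group of this kind would be demanding. It reasoned that the cyano carbon had little capacity for two partners at once, which is probably mistaken, since a nitrile carbon can take on an extra partner by giving up a π bond. It thought the four-membered geometry would force poor overlap. Against that, it expected the opening ring to pay back part of the cost. It also expected the nitrogen lone pair to push electron density toward the cyano carbon, and that push should lower the cost further. The forecaster concluded that these two sides would balance at one definite barrier.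

The forecaster turned next to the geometry. It expected C3-C2 to be stretched past a single bond and still interacting. It expected N9-C2 to be comparably developed, since the nitrogen lone pair should engage the cyano carbon readily. With both partial bonds alike and the ring bond partly broken, the transition state should sit midway between reactant and product.

Now the energies. Unless something else is named, an energy here is an electronic energy at B3LYP-D3(BJ)/def2-SVP in the gas phase, and a barrier is counted from the minimum at the reactant end of the path. I begin with the two ends of the path, where the calculation has a reaction energy in electronic energy between the minima at the two ends of the path at B3LYP-D3(BJ)/def2-SVP in the gas phase that comes to 4.3 kcal/mol. How high is the climb? The calculation gives a 65.2 kcal/mol barrier in electronic energy above the minimum at the reactant end of the path at B3LYP-D3(BJ)/def2-SVP in the gas phase. The blind forecast of 38.0 kcal/mol for the barrier in electronic energy above the minimum at the reactant end of the path at B3LYP-D3(BJ)/def2-SVP in the gas phase lies 27.2 kcal/mol under the calculated value.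

Now the geometry, one bond at a time. For the new bond I take two points: an N9-C2 distance of 1.34 Å at the product end of the path and an N9-C2 distance of 1.57 Å at the transition state. The forecast of 2.00 Å for N9-C2 is 0.43 Å longer than the calculated value.

I turn to the bond that the cyano carbon leaves. The path takes it from a C3-C2 distance of 1.44 Å at the reactant end of the path to a C3-C2 distance of 1.54 Å at the transition state. The forecast of 2.10 Å for C3-C2 is 0.56 Å longer than the calculated value.

The ring bond is next. The path takes it from a C5-N9 distance of 1.47 Å at the reactant end of the path to a C5-N9 distance of 1.87 Å at the transition state.

How far has each bond come? Charges are IAO charges and bond orders are Wiberg bond orders in the IAO basis. The optimised saddle point shows a bond order of 0.73 for N9-C2 at the transition state, a bond order of 0.89 for C3-C2 and a bond order of 0.51 for C5-N9. The remaining bond shows a bond order of 1.09 for C5-C3. The bond order of C3-C2 at the transition state, 0.89, is larger than that of C5-N9, 0.51.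

I check the two atoms of the new bond as well. N9 shows a charge of -0.41 e on N9 at the reactant end of the path and a charge of -0.30 e on N9 at the transition state. C2 shows a charge of 0.13 e on C2 at the reactant end of the path and a charge of 0.14 e on C2 at the transition state.

Now the progress of each bond. N9-C2 has made 60% of its change in bond order, and C3-C2 has made 18% of its change in bond order. Though close in length, the two bonds are less alike in progress than the forecaster expected, with N9-C2 ahead. C5-N9 has made 47% of its change in bond order. On average the three forming and breaking bonds stand at 42% of their change in bond order.

What about the sequence? Along the path N9-C2 changes before C3-C2, and along the path C3-C2 lags behind C5-N9. The path runs in two stages through a single transition state, with no minimum between them. The blind forecast that the transition state would be central holds: the transition state is central.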